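As drawn, the reacting atoms sit in `n1c(NC(=O)N(C[CH:8]=[CH2:3])c2c(cc(c[c:7]2)O)O)sc2c1ccc(c2)OC(F)(F)F>>[CH2:3][C@@H:8]1CN(c2c(cc(c[c:7]21)O)O)C(Nc1nc2ccc(cc2s1)OC(F)(F)F)=O`. The radical carbon C7 belongs to a benzene ring with two hydroxyl groups, and its neighbouring ring carbon bears the urea nitrogen. That nitrogen also carries the allyl group, attached through a methylene. The inner allyl carbon C8 is double-bonded to the terminal carbon C3.

Which bonds change? C8-C7 forms, and C3-C8 turns into a single bond. The product carries the unpaired electron on C3. The drawing shows a closure of a five-membered ring by an aryl radical onto an allyl group.

How hard should this closure be? The forecaster reasoned that the aryl sigma radical would be very reactive. It reasoned that addition to an unactivated alkene would release much energy. Both features should mean a low barrier and an early transition state. The short tether should add some cost at the saddle point, and freezing rotors should add to the free energy barrier. The forecaster expected C8-C7 to remain long at the transition state.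

What do the two bonds look like at the transition state? The optimised transition state has C8-C7 of length 2.32 Å at the transition state, with a C3-C8 separation of 1.34 Å at the saddle point. The reactant shows C3-C8 at 1.32 Å in the path's first minimum. The product shows a C3-C8 separation of 1.48 Å at the product end of the path, with C8-C7 measuring 1.52 Å at the product end of the path. On the forming bond, the blind forecast of 2.29 Å for C8-C7 at the saddle ended up 0.03 Å too short.

How large is the barrier? Gas-phase free energy (low modes after Grimme, 298 K, 1 atm) is meant, measured from the reactant-side minimum. Geometries and energies stem from OrbMol v2, a neural network potential. The calculation arrives at a barrier that comes to 3.4 kcal/mol. The blind guess of 7.0 kcal/mol for the barrier turned out 3.6 kcal/mol too high. One initial conformer lies behind the barrier.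

Where does the step finish? The balance of this closure is a reaction energy of -36.4 kcal/mol from the first minimum to the last. The potential imitates ωB97M-V with def2-TZVPD.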